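`CCC[C@H:1]1[CH2:4][C:6](=O)[O:7]1>>CCC[CH:1]=[O:7].O=[C:6]=[CH2:4]`

`COC(=O)[C@H:1]1[CH2:4][C:6](=O)[O:7]1>>COC(=O)[CH:1]=[O:7].O=[C:6]=[CH2:4]`

The two reactions shown share their class: either one, taken from left to right as drawn, is a [2+2] cycloreversion of a beta-lactone to a ketene and a carbonyl compound.

The propyl member and the methoxycarbonyl member have in common a four-membered ring on the left-hand side, built from C1, C4, C6 and O7, and ketene on the right-hand side, which holds C4 and C6. Beside the ketene, each right-hand side holds a carbonyl compound containing C1 and O7. Between the two sides the ring is lost: C4-C1 breaks and O7-C6 breaks. On the right-hand side, C4-C6 has risen to a double bond and C1-O7 has risen to a double bond. The one group that is changed stands on C1: a propyl group in the propyl member, a methoxycarbonyl group in the methoxycarbonyl member. On the left-hand side it sits on C1 as a ring atom whose bonds change; on the right-hand side it sits on that same atom, now the carbon of the carbonyl compound's double bond to O7, and the ketene carries no part of it.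

A reaction energy is, for both members, the difference between the separate, relaxed molecules of the two sides, left-hand side subtracted from right-hand side; at neither level is a structure relaxed again: reactants and products stand as optimised at B3LYP-D3(BJ)/def2-SVP; neither the kind of energy nor the medium changes: each number is an electronic reaction energy in the gas phase; a difference of 1.0 kcal/mol or less is too close to call; above that, the lower reaction energy is the more negative or less positive one.

At B3LYP-D3(BJ)/def2-SVP, 30.9 kcal/mol is computed as the reaction energy of the propyl member, 34.6 kcal/mol as that of the methoxycarbonyl member: the propyl member is lower in reaction energy by 3.7 kcal/mol.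

The reaction energies at ωB97M-V/def2-TZVP are 31.5 kcal/mol (the propyl member) and 34.8 kcal/mol (the methoxycarbonyl member); the difference comes to 3.3 kcal/mol, and the lower value belongs to the propyl member.

The difference, the methoxycarbonyl member's reaction energy less the propyl member's, is what a formal exchange would cost or give: the methoxycarbonyl member's reaction forwards together with the propyl member's backwards.

From B3LYP-D3(BJ)/def2-SVP to ωB97M-V/def2-TZVP, +0.6 kcal/mol is the shift of the propyl member's reaction energy and +0.2 kcal/mol that of the methoxycarbonyl member's; the difference between the two changes by 0.4 kcal/mol, from +3.7 kcal/mol to +3.3 kcal/mol.

For 170 pairs from 138 reactions of the class, a pair's difference changes by a median of 0.8 kcal/mol, against 1.0 kcal/mol for a reaction energy alone, both as sizes; in eight pairs out of ten the change is 1.4 kcal/mol or less; for the 136 pairs that can be ranked at B3LYP-D3(BJ)/def2-SVP, the ranking at ωB97M-V/def2-TZVP is the same in 126, reversed in none and too close to call in 10; this pair is part of that count.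

On a further pair from this class, the difference at ωB97M-V/def2-TZVP can be put equal to the one at B3LYP-D3(BJ)/def2-SVP, a rule that is off by 1.4 kcal/mol or less eight times out of ten; the lower member stays the lower in 126 of 136 pairs that can be ranked; one reaction energy alone shifts by 1.0 kcal/mol in the median, more than the 0.8 kcal/mol of a difference but short of double; the counts compare one setting with the other and give no verdict on either level.

In this pair the difference changes by 0.4 kcal/mol, within the rule's 1.4 kcal/mol; and the propyl member keeps the lower reaction energy from B3LYP-D3(BJ)/def2-SVP to ωB97M-V/def2-TZVP.

How often such an estimate holds was counted on some computed cases of the class; for further cases it may hold less often.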